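Bonds to track across `O=[c:9]1[o:2][c:1](-c2cccc(Cl)c2)[n:6][s:4]1>>O=[C:9]=[O:2].Clc1cccc([C:1]#[N+:6][S-:4])c1`: C1-O2 and S4-C9. The step drawn here, read from left to right, is a loss of carbon dioxide from a 1,3,4-oxathiazol-2-one to a nitrile sulfide.

Both of those bonds break, and the drawing shows no new bond between atoms that were apart in the reactant. The reactant is a five-membered ring with one aryl group and one exocyclic carbonyl oxygen on it. C9 is the carbonyl carbon, with O2 on one side and S4 on the other. C1 stands between O2 and N6, is drawn double to N6 in the Kekulé form, and carries the aryl group, a phenyl ring with chlorine meta to the attachment point. S4 is bonded to N6 and C9. The reactant has no formal charges as drawn.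

The product side has two molecules. One is carbon dioxide, `O=[C:9]=[O:2]`, made of C9, O2 and the carbonyl oxygen. C9-O2 rises to a double bond. The other is the nitrile sulfide `[S-:4][N+:6]#[C:1]c1cccc(Cl)c1`, an open chain of C1, N6 and S4 with the aryl group on C1. C1-N6 is drawn triple there. N6 carries a formal plus charge and S4 a formal minus charge.

The comparison is of electronic energies in the gas phase; the geometries come from B3LYP-D3(BJ)/def2-SVP and stay the same at both levels; each reaction energy is taken between the separate, relaxed molecules of the two sides. At B3LYP-D3(BJ)/def2-SVP this step's reaction energy is 14.8 kcal/mol; at B3LYP-D3(BJ)/def2-TZVP it is 11.9 kcal/mol; the shift is -2.9 kcal/mol. Among the 261 steps counted for this class, the median shift is -2.9 kcal/mol and eight of ten fall between -3.2 kcal/mol and -2.2 kcal/mol; among those counted, this step lies inside that span. Given a further step of the class, the class's rule gives its reaction energy at B3LYP-D3(BJ)/def2-TZVP as the one at B3LYP-D3(BJ)/def2-SVP less 2.9 kcal/mol, allowing 0.7 kcal/mol, as far as that span reaches from the median; it is the shift's spread that the margin measures: how near either level comes to the true value is another matter. On this step 14.8 kcal/mol less 2.9 kcal/mol gives 11.9 kcal/mol, which is the value computed at B3LYP-D3(BJ)/def2-TZVP to the tenth. This step's reaction energy is better taken from ωB97M-V/def2-TZVP, which on the same geometries gives +22.4 kcal/mol.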